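`CCC(=O)C[C:6](=[O:9])[CH2:8][SiH3:5]>>CCC(=O)C[C:6]([O:9][SiH3:5])=[CH2:8]`

`COC(=O)CC[C:6](=[O:9])[CH2:8][SiH3:5]>>COC(=O)CC[C:6]([O:9][SiH3:5])=[CH2:8]`

Taken from left to right as drawn, each of the two reactions is a 1,3-shift of a silyl group from carbon to oxygen.

The propanoyl member and the (methoxycarbonyl)methyl member share one reacting unit: the carbonyl carbon C6, double-bonded to O9, carries a methylene carbon C8, and C8 carries the silyl group through its silicon atom Si5. C6 also bonds to an unlabelled methylene carbon, common to both members. That unit stands on the left-hand side of each reaction. On the right-hand side of each, O9 bears the silyl group and C8 is a terminal methylene carbon, so each product is a silyl enol ether. The Si5-O9 bond is new, and the Si5-C8 bond is gone. C6-C8 rises to a double bond, and C6-O9 drops to a single bond. The one changed group is attached to the unlabelled methylene carbon: in the propanoyl member it is a propanoyl group, bonded there through its carbonyl carbon, and in the (methoxycarbonyl)methyl member it is a (methoxycarbonyl)methyl group, bonded there through its own methylene carbon. On both sides of each reaction the group stands further off from the atoms whose bonds change, with the unlabelled methylene carbon between it and C6.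

Reaction energies are ranked with their signs, the more negative being the lower, and not ranked at 1.0 kcal/mol or less apart; both reaction energies are defined alike: the difference between the reactant and the product, each at its lowest located minimum, with the left-hand side subtracted; the reaction energies compared come from the single level B3LYP-D3(BJ)/def2-SVP, for the gas phase; neither kind of energy has structures of its own: structures and harmonic frequencies are those of B3LYP-D3(BJ)/def2-SVP; the conditions behind a free energy are an ideal gas at 1 atm for each molecule, and 298.15 K. In electronic energy the reaction energy of the propanoyl member is -3.7 kcal/mol and that of the (methoxycarbonyl)methyl member -3.9 kcal/mol; with a difference of 0.2 kcal/mol no lower member is named. For the reaction energy in free energy the calculation returns -4.7 kcal/mol for the propanoyl member and -2.6 kcal/mol for the (methoxycarbonyl)methyl member: the propanoyl member is lower in reaction energy by 2.1 kcal/mol. The difference, the (methoxycarbonyl)methyl member's reaction energy less the propanoyl member's, is itself a reaction energy: that of a formal exchange, the (methoxycarbonyl)methyl member's reaction run forwards and the propanoyl member's run backwards. The propanoyl member's reaction energy shifts by -1.0 kcal/mol between electronic energy and free energy; the (methoxycarbonyl)methyl member's shifts by +1.3 kcal/mol; with its sign, the difference is -0.2 kcal/mol before and +2.1 kcal/mol after the change, 2.3 kcal/mol apart. For 196 counted pairs from 185 reactions of the class, the median shift of a reaction energy is 0.5 kcal/mol in size, the median change of a difference 0.6 kcal/mol; eight in ten differences change by 1.2 kcal/mol or less; of 145 pairs with a lower member in electronic energy, that member is still the lower in free energy in 136, the other one in none, and the call is too close in 9; the pairs counted for the class include this pair. In the case of one more pair from this class, take the difference as it stands in electronic energy and use that value in free energy: eight pairs out of ten stay within 1.2 kcal/mol; the lower member stays the lower in 136 of 145 pairs that can be ranked; here the difference is no steadier than a single reaction energy, whose median shift is 0.5 kcal/mol against 0.6 kcal/mol; what is measured is the change of the kind of energy, not the error of the harmonic treatment. For this pair the rule is off by 2.3 kcal/mol, a miss outside the 1.2 kcal/mol that covers eight pairs in ten; in electronic energy no lower member can be named, while in free energy the propanoyl member lies lower.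

How often such an estimate holds was counted on some computed cases of the class; for further cases it may hold less often.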